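I start with the ring of six atoms in `Fc1c(F)c(F)c(S[C:3]([O:8][CH2:6][CH:7]=[CH2:4])=[S:9])c(F)c1F>>Fc1c(F)c(F)c(S[C:3](=[O:8])[S:9][CH2:4][CH:7]=[CH2:6])c(F)c1F`. I walk it atom by atom: S9, C3, O8, C6, C7, C4. S9 is double bonded to C3. C3 holds O8 by a single bond. O8 carries a three-carbon chain, C6 and then C7, and C7 is double bonded to the end carbon C4. S9 and C4 are still unjoined, and a bond between them closes the ring. The sulfur atom that links C3 to the fluorinated benzene ring stands outside the six.

Now I compare the two drawings. S9-C4 forms. O8-C6 breaks. C3-O8 rises to a double bond. S9-C3 drops to a single bond. C6-C7 rises to a double bond. C7-C4 drops to a single bond. The chain now hangs on sulfur by its other end.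

As drawn, from left to right, this step is a concerted [3,3] rearrangement of an O-allylic thiono compound to the S-allylic thiolo compound.

I note the shape of the saddle point: a boat, with the six atoms lying roughly as in the boat form of cyclohexane.

Now the cost. How high is the saddle point? From which zero do I count it? How far does the number move when I change the method on the same geometries? How far does it move when I change the surroundings?

I need a convention. The level is ωB97M-V/def2-TZVP//B3LYP-D3(BJ)/def2-SVP in the gas phase and the energies are given in electronic energy, unless something else is named; a barrier is counted from the reactant at its lowest located minimum.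

The step has to clear a barrier in electronic energy above the reactant at its lowest located minimum at ωB97M-V/def2-TZVP//B3LYP-D3(BJ)/def2-SVP in the gas phase that comes to 28.2 kcal/mol.

I turn to the zero. The minimum at the reactant end of the path is a starting point of its own. From there I read a barrier in electronic energy above the minimum at the reactant end of the path at ωB97M-V/def2-TZVP//B3LYP-D3(BJ)/def2-SVP in the gas phase that comes to 27.4 kcal/mol.

Next I keep the geometries and swap the method. On the geometries optimised at B3LYP-D3(BJ)/def2-SVP, the saddle point's and those of the minima on both sides, the barrier in electronic energy above the reactant at its lowest located minimum in the gas phase comes to 22.4 kcal/mol at B3LYP-D3(BJ)/def2-SVP, 27.7 kcal/mol at M06-2X/6-311+G(d,p), 29.4 kcal/mol at M06-2X/def2-TZVP, 28.2 kcal/mol at ωB97X-D/def2-TZVP and 28.2 kcal/mol at ωB97M-V/def2-TZVP.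

I take the geometry's own level as my reference and go through the shifts one by one. Going from B3LYP-D3(BJ)/def2-SVP to M06-2X/6-311+G(d,p)//B3LYP-D3(BJ)/def2-SVP, in electronic energy in the gas phase, raises the barrier, counted from the reactant at its lowest located minimum, by 5.3 kcal/mol. Next, going from B3LYP-D3(BJ)/def2-SVP to M06-2X/def2-TZVP//B3LYP-D3(BJ)/def2-SVP, in electronic energy in the gas phase, raises the barrier, counted from the reactant at its lowest located minimum, by 7.0 kcal/mol. The third one is this: going from B3LYP-D3(BJ)/def2-SVP to ωB97X-D/def2-TZVP//B3LYP-D3(BJ)/def2-SVP, in electronic energy in the gas phase, raises the barrier, counted from the reactant at its lowest located minimum, by 5.8 kcal/mol.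

The surroundings come last. I begin with one continuum treatment: going from the gas phase to a conductor-like polarizable continuum model of acetonitrile at B3LYP-D3(BJ)/def2-SVP, in electronic energy, lowers the barrier, counted from the reactant at its lowest located minimum, by 2.0 kcal/mol. I try another: going from the gas phase to the SMD (solvation model based on density) continuum model of acetonitrile at B3LYP-D3(BJ)/def2-SVP, in electronic energy, lowers the barrier, counted from the reactant at its lowest located minimum, by 2.2 kcal/mol. I change the solvent: going from the gas phase to the SMD (solvation model based on density) continuum model of toluene at B3LYP-D3(BJ)/def2-SVP, in electronic energy, lowers the barrier, counted from the reactant at its lowest located minimum, by 1.1 kcal/mol.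

Where does the step lead? I find a reaction energy of -13.3 kcal/mol in electronic energy between the minima at the two ends of the path at B3LYP-D3(BJ)/def2-SVP in the gas phase. I also find a reaction energy of -15.3 kcal/mol in electronic energy between the minima at the two ends of the path at ωB97M-V/def2-TZVP//B3LYP-D3(BJ)/def2-SVP in the gas phase.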